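Let us put the molecule on the board and read it slowly. The reactant is `N#Cc1cccc([C:9]([CH2:8][O:5][CH:3]=[CH2:2])=[CH2:6])c1`, and the product we are heading for is `N#Cc1cccc([C:9](=[CH2:8])[CH2:6][CH2:2][CH:3]=[O:5])c1`. What sits on the reacting atoms? O5 is an ether oxygen, bonded on one side to the vinyl carbon C3 and on the other to the methylene C8. C3 carries a double bond to the terminal methylene C2. C8 is attached to C9, and C9 holds a double bond to another terminal methylene, C6. C9 is also the carbon that bears the benzene ring, and that ring has a cyano group at the position meta to C9. So the aryl group sits on the middle carbon of the allyl part, and the two carbons that have to meet, C2 and C6, carry only hydrogens.

Now the bookkeeping. C2-C6 forms. O5-C8 breaks. C3-O5 rises to a double bond, which gives the aldehyde of the product, and C8-C9 rises to a double bond as well. C2-C3 drops to a single bond, and C9-C6 drops to a single bond. In the calculation the reacting atoms C2, C3, O5, C8, C9 and C6 form a ring of six atoms at the transition state, and its shape is a chair.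

What do we want to know? Where on the path does the transition state lie? Do these bonds change in one go or in separate stages? How high is the barrier?

We need two conventions on the board. For the bonds, the charges are IAO charges and the bond orders are of Wiberg's kind, in the IAO basis. For the energies, unless something else is named, an energy here is an electronic energy at B3LYP-D3(BJ)/def2-SVP in the gas phase, and a barrier is counted from the minimum at the reactant end of the path.

We start at the reactant end and look at the distance between the two methylene carbons and at the ether bond: at 5% of the stretch of the path in which the bonds change the electronic energy at B3LYP-D3(BJ)/def2-SVP in the gas phase is 12.0 kcal/mol above the minimum at the reactant end of the path, with C2-C6 at 2.64 Å (bond order 0.06), O5-C8 at 1.48 Å (0.87).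

The next thing to look for is the top of the profile. According to the calculation, the transition state comes at 41% of the stretch of the path in which the bonds change. As for its character, judged by how far the bond changes have come, the transition state is central.

Then we move just beyond the top and look again at the same two bonds: at 51% of the stretch of the path in which the bonds change the electronic energy at B3LYP-D3(BJ)/def2-SVP in the gas phase is 23.3 kcal/mol above the minimum at the reactant end of the path, with C2-C6 at 2.21 Å (bond order 0.47), O5-C8 at 2.00 Å (0.32).

For the question of stages, the computed path has a plain answer: along the path the bonds change in one stage.

What remains is the height. The path's own profile has a 24.8 kcal/mol barrier in electronic energy above the minimum at the reactant end of the path at B3LYP-D3(BJ)/def2-SVP in the gas phase. On the same geometries, the second level yields a 29.1 kcal/mol barrier in electronic energy above the minimum at the reactant end of the path at ωB97M-V/def2-TZVP//B3LYP-D3(BJ)/def2-SVP in the gas phase.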